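`CC(=O)O/[CH:7]=[CH:8]/[C:6](C)=[CH2:4].N#C[C:5]#[CH:9]`

Notes on this one. C7 carries an acetoxy group through the ester oxygen, plus one hydrogen; C8 has one hydrogen, C6 a methyl group, and C4 two hydrogens. On the other partner, C5 carries a cyano group and C9 one hydrogen. As drawn, `CC(=O)O/[CH:7]=[CH:8]/[C:6](C)=[CH2:4].N#C[C:5]#[CH:9]>>CC(=O)O[C@H:7]1[CH:8]=[C:6](C)[CH2:4][C:5](C#N)=[CH:9]1`. The step drawn here, read from left to right, is a Diels-Alder reaction with an alkyne as the dienophile. Left side: the diene `[CH2:4]=[C:6](C)/[CH:8]=[CH:7]/OC(C)=O`, a chain of four carbons in the order C7, C8, C6, C4 with double bonds C7-C8 and C4-C6, and the dienophile `[CH:9]#[C:5]C#N`, a nitrile with the triple bond C5-C9. Right side: one product, `CC(=O)O[C@H:7]1[CH:8]=[C:6](C)[CH2:4][C:5](C#N)=[CH:9]1`, a six-membered carbon ring with two double bonds in it. New bonds: C4-C5 forms and C7-C9 forms. No pair of atoms bonded on the left comes apart on the right; what is gone is bond order. C7-C8 drops to a single bond, C4-C6 drops to a single bond, C6-C8 rises to a double bond, and the triple bond C5-C9 drops to a double bond. In the product, C7 is a ring carbon bearing the acetoxy group and one hydrogen, drawn with a defined configuration. C4 is the ring methylene between the methyl-bearing C6 and the cyano-bearing C5. The geometries come from B3LYP-D3(BJ)/def2-SVP and stay the same at both levels; reaction energies are differences between the separate, relaxed molecules of the two sides; the comparison is of electronic energies in the gas phase. For this step the calculation gives a reaction energy of -59.0 kcal/mol at B3LYP/def2-SVP and of -66.0 kcal/mol at B3LYP-D3(BJ)/def2-SVP, a shift of -7.0 kcal/mol. Among the 121 steps counted for this class, the shift has a median of -8.6 kcal/mol, eight of ten from -10.8 kcal/mol to -6.9 kcal/mol; this step is among those counted and lies inside that span. On a further step of the class, its reaction energy at B3LYP/def2-SVP less 8.6 kcal/mol stands for the one at B3LYP-D3(BJ)/def2-SVP, with a margin of 2.2 kcal/mol (how far that span reaches from its median); such a margin covers the move from one level to the other and says nothing of the error left at the second. On this step: -59.0 kcal/mol less 8.6 kcal/mol gives -67.6 kcal/mol, where B3LYP-D3(BJ)/def2-SVP gives -66.0 kcal/mol; the two values lie 1.6 kcal/mol apart, inside the margin.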